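Bonds to make and break, by label, start from the reaction as drawn: `C[N-:9][N+:6]#[C:5]c1c(F)c(F)c(F)c(F)c1F.N#CC[N:8]=[CH2:1]>>C[N:9]1[N:6]=[C:5](c2c(F)c(F)c(F)c(F)c2F)[N:8](CC#N)[CH2:1]1`. As drawn, from left to right, this step is a 1,3-dipolar cycloaddition of a nitrile imine to an imine.

C5-N8 and N9-C1 are the two bonds that form, and neither side of the drawing marks a bond as cut outright. N8-C1 drops to a single bond, and C5-N6 is drawn triple on the left and double on the right.

Note to self on the left side: the nitrile imine `C[N-:9][N+:6]#[C:5]c1c(F)c(F)c(F)c(F)c1F` is a chain of N9, N6 and C5, with a formal minus on N9, a formal plus on N6 and the triple bond between N6 and C5. C5 carries a pentafluorophenyl ring, a six-membered carbon ring with fluorine on all five free positions. N9 carries a methyl group.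

The imine `[CH2:1]=[N:8]CC#N` has C1 as a methylene end, double-bonded to N8. N8 carries a cyanomethyl group, a methylene that links it to a cyano group.

Right side: `C[N:9]1[CH2:1][N:8](CC#N)[C:5](c2c(F)c(F)c(F)c(F)c2F)=[N:6]1` is one neutral molecule with a five-membered ring of three nitrogens and two carbons, and it shows no formal charges. The ring runs N9, N6, C5, N8, C1 and back to N9; the nitrile imine supplies three of those atoms and the imine supplies two. C1 is now a ring methylene between N8 and N9, and N6 is the one ring atom with neither a substituent nor a hydrogen.

Reaction energies are differences between the separate, relaxed molecules of the two sides; all energies are electronic energies in the gas phase; both levels are run on one set of geometries, from B3LYP-D3(BJ)/def2-SVP. This step's reaction energy is -60.5 kcal/mol at B3LYP-D3(BJ)/def2-SVP and -52.1 kcal/mol at B3LYP-D3(BJ)/def2-TZVP; that is a shift of +8.4 kcal/mol. In this class, with 56 steps counted, the median shift is +7.8 kcal/mol, with eight of ten between +6.6 kcal/mol and +9.8 kcal/mol; this step is among those counted and lies inside that span. On a further step of the class, the class's rule gives that step's reaction energy at B3LYP-D3(BJ)/def2-TZVP as the one at B3LYP-D3(BJ)/def2-SVP plus 7.8 kcal/mol, usually to within 2.0 kcal/mol (how far that span reaches from its median); such a margin covers the move from one level to the other and says nothing of the error left at the second. For this step the rule yields -60.5 kcal/mol plus 7.8 kcal/mol, that is -52.7 kcal/mol, where B3LYP-D3(BJ)/def2-TZVP gives -52.1 kcal/mol, 0.6 kcal/mol away, inside the margin; if the 7.8 kcal/mol is left out, the gap comes to 8.4 kcal/mol.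

How often such an estimate holds was counted on some computed cases of the class; for further cases it may hold less often.

With the geometries unchanged, a better level, ωB97M-V/def2-TZVP, gives this step a reaction energy of -64.0 kcal/mol.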